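We begin with what the forecaster could see: the two structures, the bonds that change, the level and the medium. It could see no number from the calculation, neither an energy nor a length nor a bond order. So let us put on the board only what it had. The step is `CC[C:8]#[N+:4][N-:3]C.OC[C:9]#[CH:5]>>CC[c:8]1[n:4][n:3](C)[cH:5][c:9]1CO`.

As drawn, from left to right, this step is a 1,3-dipolar cycloaddition of a nitrile imine to an alkyne.

Partner A is `CC[C:8]#[N+:4][N-:3]C`, which bears N3, N4 and C8, and partner B is `[CH:5]#[C:9]CO`, which bears C5 and C9. In the drawing, C8 and N3 are the two ends of the chain in partner A, with the ethyl group on C8 and the methyl group on N3. Partner B carries the hydroxymethyl group on C9, and C5 is its terminal carbon. Two bonds form, C8-C9 and N3-C5, and a ring of five atoms closes through C8, N4, N3, C5 and C9.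

Now we follow the forecaster's thinking. The forecaster reasoned that trading two pi bonds and the dipole for two sigma bonds and a ring should release a large amount of energy. The transition state should then sit early on the path, with both new bonds still long. The forecaster thought the nitrile imine a reactive dipole with a small frontier gap to the alkyne. The forecaster judged the pairing of C8 with the substituted carbon C9 to be somewhat less favoured orbitally than the alternative. That pairing would add something to the barrier. The forecaster argued that the carbon end of the dipole should interact the more strongly. C8-C9 should then be the shorter of the two new bonds at the transition state. N3-C5 should be the longer one.

Let us turn to the calculation and fix our terms: the level is ωB97M-V/def2-TZVP//B3LYP-D3(BJ)/def2-SVP in the gas phase, the energies are given in electronic energy and a barrier is counted from the separated molecules, unless something else is named. How much energy separates the two sides of the drawing? The calculation gives a -114.5 kcal/mol reaction energy at ωB97M-V/def2-TZVP//B3LYP-D3(BJ)/def2-SVP in the gas phase, in electronic energy, between the separate, relaxed molecules of the two sides.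

How high is the pass between them? We can split the climb into what the partners pay and what they get back from each other. The 8.9 kcal/mol of electronic energy to distort partner A, the 5.0 kcal/mol of electronic energy to distort partner B and the electronic interaction energy of -11.1 kcal/mol between them add up to the barrier of 2.8 kcal/mol in electronic energy above the separated molecules at B3LYP-D3(BJ)/def2-SVP in the gas phase. The climb we asked about stands at a barrier of 5.9 kcal/mol at ωB97M-V/def2-TZVP//B3LYP-D3(BJ)/def2-SVP in the gas phase, in electronic energy, above the separated molecules. The blind forecast of 12.5 kcal/mol for the barrier in electronic energy above the separated molecules at ωB97M-V/def2-TZVP//B3LYP-D3(BJ)/def2-SVP in the gas phase came out 6.6 kcal/mol too high.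

Next we look at the top of the pass. The path has a single stage, and the saddle point has a single imaginary frequency of 313i cm-1. How is that motion shared out? C8-C9 makes up 52% of the stretching of the two forming bonds in the imaginary mode, and N3-C5 makes up 48% of the stretching of the two forming bonds in the imaginary mode.

Let us write the distances on the board, one bond at a time. The optimised structure has C8-C9 at 2.39 Å at the transition state; the forecast of 2.22 Å for C8-C9 came out 0.17 Å too short. Its partner on the other side of the ring comes next, with N3-C5 at 2.38 Å. The forecast of 2.36 Å for N3-C5 came out 0.02 Å too short, which counts as a hit. The finished ring carries C8-C9 at 1.43 Å at the product end of the path and N3-C5 at 1.36 Å.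

Distances alone leave us asking how far the bonding has come, and for that we need one more convention: the charges are IAO charges and the bond orders are of Wiberg's kind, in the IAO basis, at B3LYP-D3(BJ)/def2-SVP. The saddle point shows a C8-C9 bond order of 0.20 at the transition state and an N3-C5 bond order of 0.20. Partner A there has an N4-N3 bond order of 1.45 and a C8-N4 bond order of 2.10, and partner B has a C9-C5 bond order of 2.64. We can also put the two new bonds side by side, and the calculation assigns a synchronicity of 0.99 at the transition state. The two forming bonds have made 15% of their change in bond order on average at the transition state. The blind forecast that the transition state would be early holds: this is an early transition state.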